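Shown `C[S:1][O:3][C@H:8](C)[C:5]#[C:2]c1cccnc1>>C[S@@:1](=[O:3])[C:2](c1cccnc1)=[C:5]=[CH:8]C`, the forecaster pictured one cyclic movement of bonds with S1 reaching over to C2 and C8-O3 letting go. As drawn, from left to right, this step is a [2,3]-sigmatropic rearrangement of a propargylic sulfenate to an allenyl sulfoxide. In the reactant, O3 bridges S1 and C8; C8 bears a methyl group and the alkyne carbon C5, and the other alkyne carbon, C2, bears the pyridyl ring. Across the step C2-S1 forms, C8-O3 breaks, C2-C5 drops to a double bond, and both C5-C8 and O3-S1 rise to double bonds.

The forecaster reasoned that sulfur would be well suited to this role, being soft and polarizable with a lone pair directed at the alkyne. It argued that the strength of the new sulfur-oxygen double bond would make the step strongly downhill, and that this would pull the transition state toward the reactant side. The forecaster expected the pyridyl ring on C2 and the methyl group on C8 to support the two ends of the reorganisation. It reasoned that the sulfur lone pair could engage the alkyne from a distance, so C2-S1 should still be long at the transition state. It also expected C8-O3 to be stretched only in moderate measure. The forecaster concluded that the transition state would be early, and it guessed a figure for the barrier and for each of the two distances.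

Now the height of the climb. The level is ωB97M-V/def2-TZVP//B3LYP-D3(BJ)/def2-SVP in the gas phase, the energies are given in electronic energy and a barrier is counted from the reactant at its lowest located minimum, unless something else is named. A first look goes to the medium: going from the gas phase to the SMD (solvation model based on density) continuum model of acetonitrile at B3LYP-D3(BJ)/def2-SVP, in electronic energy, moves the barrier, counted from the reactant at its lowest located minimum, by 0.1 kcal/mol: the two values count as about the same. Going from the gas phase to the SMD (solvation model based on density) continuum model of toluene at B3LYP-D3(BJ)/def2-SVP, in electronic energy, moves the barrier, counted from the reactant at its lowest located minimum, by 0.3 kcal/mol: the two values count as about the same. Next comes the comparison of methods: with the saddle point and the minima on both sides kept as optimised at B3LYP-D3(BJ)/def2-SVP, the barrier in electronic energy above the reactant at its lowest located minimum in the gas phase comes to 20.2 kcal/mol at B3LYP-D3(BJ)/def2-SVP, 14.9 kcal/mol at B3LYP-D3(BJ)/def2-TZVP, 26.5 kcal/mol at M06-2X/6-311+G(d,p), 27.4 kcal/mol at M06-2X/6-31G(d) and 21.7 kcal/mol at ωB97M-V/def2-TZVP. The blind forecast of 20.0 kcal/mol for the barrier in electronic energy above the reactant at its lowest located minimum at ωB97M-V/def2-TZVP//B3LYP-D3(BJ)/def2-SVP in the gas phase lies 1.7 kcal/mol under the calculated value and counts as a hit.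

The geometry of the saddle point is the next question, and the optimised structure has a single imaginary frequency of 264i cm-1. At the sulfur end, the path finishes with a C2-S1 distance of 1.87 Å at the product end of the path, and the saddle point has a C2-S1 distance of 2.33 Å at the transition state. The forecast of 2.40 Å for C2-S1 is 0.07 Å longer than the calculated value and counts as a hit. At the oxygen end, the path opens with a C8-O3 distance of 1.44 Å at the reactant end of the path, and the saddle point has a C8-O3 distance of 1.91 Å at the transition state. The forecast of 1.95 Å for C8-O3 is 0.04 Å longer than the calculated value and counts as a hit.

What remains is the electronic description of the same structure, where bond orders are Wiberg bond orders in the IAO basis and charges are IAO charges, at B3LYP-D3(BJ)/def2-SVP. S1 carries a charge of 0.32 e on S1 at the reactant end of the path and then a charge of 0.68 e on S1 at the transition state. O3 carries a charge of -0.50 e on O3 at the reactant end of the path and then a charge of -0.67 e on O3 at the transition state. The saddle point shows a bond order of 0.38 for C2-S1 and a bond order of 0.45 for C8-O3. The three remaining bonds of the array stand at a bond order of 1.38 for C5-C8, a bond order of 1.12 for O3-S1 and a bond order of 2.25 for C2-C5. C2-S1 has covered 48% of the way to its product bond order, and C8-O3 has covered 52% of the way to its product bond order. C8-O3 and C2-S1 are about equally far along at the transition state, with a synchronicity of 0.96 at the transition state. Along the path the bonds change in one stage. The two forming and breaking bonds have made 50% of their change in bond order on average at the transition state. The blind forecast that the transition state would be early does not hold: the saddle point is central.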